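Which bonds have to be made and broken in `c1ccc([C:4]([CH:9]=[C:3]=[O:6])=[O:10])cc1.CCO[C:5]#[CH:2]>>CCO[c:5]1[o:10][c:4](-c2ccccc2)[cH:9][c:3](=[O:6])[cH:2]1`? Two have to be made, O10-C5 and C3-C2, and no bond is broken outright.

Take the partners one at a time. What do you see in `[O:6]=[C:3]=[CH:9][C:4](=[O:10])c1ccccc1`? You see a phenyl ring on C4, with C4 double-bonded to O10 and singly bonded to C9. C9 carries a hydrogen and is double-bonded to C3, and C3 is double-bonded to O6. So C3 has two double bonds, and you are looking at a ketene with a benzoyl group on C9. Now look at `[CH:2]#[C:5]OCC`. C5 and C2 are joined by a triple bond, C5 carries the ethoxy group through its oxygen, and C2 carries a hydrogen.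

How do the ends meet? O10 of the one partner bonds to C5 of the other, and C3 bonds to C2. Walk along the chain O10, C4, C9, C3 and you count four atoms; C2 and C5 add two, so a ring closes. The result is `CCOc1cc(=O)cc(-c2ccccc2)o1`, whose ring has five carbons and one oxygen.

What happens to the remaining bonds? C4-C9 rises to a double bond, O10-C4 drops to a single bond, C9-C3 drops to a single bond, and C5-C2 drops to a double bond. C3 keeps O6, now as the ring ketone, and stands opposite O10 in the ring as drawn. Does anything leave? Nothing does: every atom of both partners is in the product, C9 and C2 each keep their hydrogen, and the phenyl ring and the ethoxy group sit on the two ring carbons next to O10.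

Energies are electronic, at B3LYP-D3(BJ)/def2-SVP; the barrier is counted from the complex of the two partners; each number in a solvent rests on single points at the gas-phase geometries and is set against the gas phase; 0.5 kcal/mol or less counts as about the same. The calculation gives this step a barrier of 9.3 kcal/mol in the gas phase. In acetonitrile the conductor-like model raises the barrier by 1.4 kcal/mol and SMD raises it by 1.3 kcal/mol. In toluene the conductor-like model raises the barrier by 0.7 kcal/mol and SMD raises it by 0.3 kcal/mol: the second counts as about the same as in the gas phase. Of the two solvents in the conductor-like model, acetonitrile gives the higher barrier, by 0.7 kcal/mol. By charge is meant the IAO charge. The labelled atoms are O10 and C4 of the benzoyl group, C9, C3 and O6 of the ketene, and C5 and C2 of the alkyne; at them O10-C5 and C3-C2 form, C4-C9 rises to a double bond, O10-C4 and C9-C3 drop to single bonds, and C5-C2 drops to a double bond. The labelled atoms bear about as much charge, whatever its sign, at the transition state as at the reactant end of the path. Of every 100 steps computed alike whose labelled atoms bear about as much charge, signs aside, at the transition state, acetonitrile in the conductor-like model lowers the barrier in 46, leaves it about the same in 36 and raises it in 18: this step is one of the 18 with the higher barrier; in SMD acetonitrile raises this step's barrier.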